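How high is the barrier for this step, and how long is the new bond at its transition state: `c1cnc(/[CH:2]=[CH:3]/[C:4](=O)/C=C/c2coc3ccccc3c2=O)n1CC.C[S-:6]>>[C:4]([O-])(=[CH:3]\[C@@H:2]([S:6]C)c1nccn1CC)\C=C\c1c(=O)c2c(cccc2)oc1`?

The forecaster pictured a soft and negatively charged sulfur attacking C2, with charge moving through C3 onto the oxygen on C4. The drawing shows a conjugate addition of a thiolate to an unsaturated carbonyl compound. The forecaster had the structures, the changing bonds, the method and the questions, but no number.

Let us follow its reasoning patiently. The forecaster reasoned that a bare thiolate in the gas phase would be a strong nucleophile. It expected the large acceptor to spread the incoming charge widely. It argued that both features would pull the intrinsic barrier down. The forecaster expected the vinyl arm and the benzopyranone carbonyl to make the acceptor especially good and the transition state early.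

Two things should push the barrier back up. The thiolate would give up part of its binding to the substrate as sulfur moved toward C2. The imidazole ring on C2 was thought to donate electron density into the alkene, and the forecaster reasoned that addition would sacrifice that conjugation. For C2-S6, the forecaster reasoned that an early transition state would leave the bond much longer than a finished one.

Now we can turn to the calculation. For the energies that come next, numbers mean gas-phase electronic energy, counted from the complex of both partners. OrbMol v2 (a neural network potential) supplied both energies and geometries. The potential imitates ωB97M-V with def2-TZVPD. A small network trained on like steps at the potential's target DFT level corrected geometries and energies alike.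

The calculation puts the step at a 15.6 kcal/mol barrier; the blind forecast of 5.0 kcal/mol for the barrier proved 10.6 kcal/mol too low. The same step has a reaction energy of 14.2 kcal/mol, from the first minimum to the last. A single conformer and arrangement of the partners was followed, and a lower one is not ruled out.

What about the bonds? On these, bond orders (Wiberg) and charges come from GFN2-xTB. In the reactant, C2-C3 is drawn double and C3-C4 single. In the product, C2-C3 is drawn single, C3-C4 double, the C=O at C4 has dropped to a single bond, and S6 is bonded to C2. Between those two drawings, the computed structure shows a bond order of 0.47 for C2-S6 at the saddle point, a bond order of 1.36 for C2-C3 and a bond order of 1.26 for C3-C4.

And the charge on the two partners? Here the methanethiolate has given up electron density at the transition state, and the substrate has taken up electron density at the transition state.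

That leaves the length you asked about. The computed geometry has C2-S6 of length 1.93 Å in the path's last minimum. Beside it stands C2-S6 measuring 2.25 Å in the transition structure, and the guess of 2.45 Å for C2-S6 turned out 0.20 Å too long. One barrier of the step, forward or back, lies near the error of the method. The saddle point lies below the separated partners.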